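Look at the board with me, and read this step from left to right: `CC(=O)[N-:3][N+:5](C)=[CH2:2].CCOC(=O)[C:4]#[CH:7]>>CCOC(=O)[C:4]1=[CH:7][N:3](C(C)=O)[N:5](C)[CH2:2]1`. The forecaster's first thought on seeing these structures was that N3, with its formal negative charge, should be the nucleophilic end of its molecule. As drawn, from left to right, this step is a 1,3-dipolar cycloaddition of an azomethine imine to an alkyne. Partner A is `[CH2:2]=[N+:5](C)[N-:3]C(C)=O`, which bears C2, N3 and N5, and partner B is `[CH:7]#[C:4]C(=O)OCC`, which bears C4 and C7.

What can you read off the drawing? In partner A, C2 is a methylene carbon with a double bond to N5. N5 carries a methyl group and a formal positive charge, and N3 carries an acetyl group and the formal negative charge. In partner B, C4 bears the ester group, C7 bears the terminal hydrogen, and a triple bond joins them. Which bonds must form? C2-C4 forms and N3-C7 forms. C2-N5 drops to a single bond, and C4-C7 drops to a double bond. The product is drawn with a five-membered ring that holds two adjacent nitrogens.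

Now follow the forecaster further. What would the ester group do? The forecaster reasoned that the ester group on C4 would make C7 the electrophilic end of the triple bond. It expected N3 to attack C7 and expected that distance to be the shorter one at the saddle point. The forecaster judged C2 and C4 a weaker frontier-orbital match, and it expected that contact to be the longer one. And the barrier? The forecaster assumed that the acetyl group on N3 would push the barrier up somewhat. It reasoned that the alkyne with its ester group would be a good partner for the dipole. The forecaster inferred a strongly downhill step from a triple bond and a charge-separated dipole turning into a neutral ring. It concluded that such a step should pass through an early transition state.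

So what does the calculation build? Where do the two new bonds end up? The ring closes with a C2-C4 distance of 1.51 Å at the product end of the path and an N3-C7 distance of 1.38 Å. Now step back to the saddle point itself, where the optimised structure has a C2-C4 distance of 2.44 Å at the transition state. The forecast of 2.38 Å for C2-C4 was 0.06 Å too short, which counts as a hit. The other forming bond shows an N3-C7 distance of 2.12 Å. The forecast of 2.08 Å for N3-C7 was 0.04 Å too short, which counts as a hit.

How far have these bonds come by that point? You need one definition here: by bond order is meant the Wiberg bond order in the IAO basis, by charge the IAO charge, at B3LYP-D3(BJ)/def2-SVP. The saddle point carries C2-C4 with a bond order of 0.20 at the transition state and N3-C7 with a bond order of 0.32. Inside the partners, the same structure has C2-N5 with a bond order of 1.52 and C4-C7 with a bond order of 2.49. Set against the whole path, C2-C4 stands at 19% of its change in bond order, and N3-C7 stands at 27% of its change in bond order. On average the two forming bonds stand at 23% of their change in bond order, with a synchronicity of 0.83 at the transition state. As for the position of the saddle point along the path, the blind forecast that the transition state would be early holds: the transition state is early. How much charge has crossed between the molecules by then? Partner A has given up 0.16 e of charge at the transition state, and partner B has taken up 0.16 e of charge at the transition state.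

Now the energy. Here the level is M06-2X/def2-TZVP//B3LYP-D3(BJ)/def2-SVP in the gas phase, energies are told in electronic energy with zero-point energy and a barrier is measured from the separated molecules, save where something else is named. Across the whole step, the calculation arrives at a reaction energy that comes to -65.6 kcal/mol between the separate, relaxed molecules of the two sides, in electronic energy with zero-point energy at M06-2X/def2-TZVP//B3LYP-D3(BJ)/def2-SVP in the gas phase. How does the climb split into bending the partners and their attraction for each other? The 10.0 kcal/mol of electronic energy to distort partner A, the 6.6 kcal/mol of electronic energy to distort partner B and the electronic interaction energy of -14.6 kcal/mol between them add up to the barrier of 2.0 kcal/mol in electronic energy above the separated molecules at B3LYP-D3(BJ)/def2-SVP in the gas phase. Does a continuum medium touch that climb? Going from the gas phase to a conductor-like polarizable continuum model of toluene at B3LYP-D3(BJ)/def2-SVP, in electronic energy, raises the barrier, counted from the separated molecules, by 1.1 kcal/mol. In the other medium, going from the gas phase to a conductor-like polarizable continuum model of acetonitrile at B3LYP-D3(BJ)/def2-SVP, in electronic energy, raises the barrier, counted from the separated molecules, by 2.0 kcal/mol. And how high is the barrier when you change the method on the same structures? With the saddle point and the minima on both sides kept as optimised at B3LYP-D3(BJ)/def2-SVP, the barrier in electronic energy with zero-point energy above the separated molecules in the gas phase comes to 3.0 kcal/mol at B3LYP-D3(BJ)/def2-SVP, 3.0 kcal/mol at B3LYP-D3(BJ)/6-31G(d), 5.8 kcal/mol at M06-2X/6-31G(d), 7.8 kcal/mol at ωB97X-D/6-311+G(d,p) and 8.3 kcal/mol at M06-2X/def2-TZVP. The blind forecast of 12.5 kcal/mol for the barrier in electronic energy with zero-point energy above the separated molecules at M06-2X/def2-TZVP//B3LYP-D3(BJ)/def2-SVP in the gas phase was 4.2 kcal/mol too high.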